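The methyl member: `O=[C:3]=[CH:2]Cl.C[CH:6]=[O:5]>>C[C@@H:6]1[C@H:2](Cl)[C:3](=O)[O:5]1`. The trifluoromethyl member: `O=[C:3]=[CH:2]Cl.FC(F)(F)[CH:6]=[O:5]>>O=[C:3]1[C@H:2](Cl)[C@H:6](C(F)(F)F)[O:5]1`.

Each of the two reactions drawn here, read from left to right, is a [2+2] cycloaddition of a ketene with a carbonyl compound to a beta-lactone.

Both reactions start from the same ketene, chloroketene. Its central carbon C3 is double-bonded to its oxygen and to C2, and C2 carries the chlorine and one hydrogen. The other partner in both is an aldehyde, with a carbonyl made of C6 and O5 and one hydrogen on C6. In the methyl member that aldehyde is acetaldehyde; in the trifluoromethyl member it is trifluoroacetaldehyde. The bond changes are the same in the two reactions. Two bonds form: C2-C6 joins the chlorine-bearing carbon of the ketene to the aldehyde carbon, and C3-O5 joins the central carbon of the ketene to the aldehyde oxygen. C2-C3 drops to a single bond, and so does C6-O5. The one change between the members is the group on C6: a methyl group in the methyl member, a trifluoromethyl group in the trifluoromethyl member. It sits directly on an atom that gains a bond. Each product is a beta-lactone, a four-membered ring of three carbons and one oxygen. There the carbonyl carbon C3 is bonded to C2 and O5, the chlorine is on C2, and C6 carries the varied group.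

Each structure is the one optimised at B3LYP-D3(BJ)/def2-SVP, whatever the level of its energy; which barrier is the lower is said only for gaps over 1.0 kcal/mol; all barriers here are electronic energies in the gas phase; both members' barriers are counted from the separated molecules. The methyl member comes to a barrier of 14.2 kcal/mol at B3LYP-D3(BJ)/def2-SVP, the trifluoromethyl member to one of 12.4 kcal/mol; the gap is 1.8 kcal/mol, and the lower barrier is the trifluoromethyl member's. The methyl member's barrier stands at 16.8 kcal/mol and the trifluoromethyl member's at 15.4 kcal/mol at B3LYP-D3(BJ)/def2-TZVP, a gap of 1.4 kcal/mol with the trifluoromethyl member as the lower. With the change of level the methyl member's barrier moves by +2.6 kcal/mol and the trifluoromethyl member's by +3.0 kcal/mol: the gap (the trifluoromethyl member's barrier less the methyl member's) goes from -1.8 kcal/mol to -1.4 kcal/mol and so moves by 0.4 kcal/mol. For the 461 pairs counted in this class, which 357 reactions make up, a barrier's move has a median size of 2.8 kcal/mol, a gap's move one of 0.4 kcal/mol, and eight of ten gaps move by no more than 0.8 kcal/mol; where the gap is called at B3LYP-D3(BJ)/def2-SVP, in 338 pairs, the order holds at B3LYP-D3(BJ)/def2-TZVP in 323, turns in none and is too close to call in 15; the count takes in this pair too. Should a further pair of this class come up, the estimate of the gap at B3LYP-D3(BJ)/def2-TZVP is the gap at B3LYP-D3(BJ)/def2-SVP, to within 0.8 kcal/mol in eight cases of ten; a single barrier is another matter: its median move, 2.8 kcal/mol, is at least twice the gap's, 0.4 kcal/mol; these numbers leave aside how near either level comes to the truth. This pair's gap moves by 0.4 kcal/mol, within the allowance of 0.8 kcal/mol; and the order stands: the lower barrier is the trifluoromethyl member's at B3LYP-D3(BJ)/def2-SVP and at B3LYP-D3(BJ)/def2-TZVP.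

How often such an estimate holds was counted on some computed cases of the class; for further cases it may hold less often.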